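`C1CC=C[C@H]2C(=O)O[C@H]([C@@H:5]12)CCCC.c1cccc2c1C([N:6]([O:4])C2=O)=O`

What barrier does the step below have, and how long are C5-H5 and H5-O4 at its transition state?

The drawn structures are `C1CC=C[C@H]2C(=O)O[C@H]([C@@H:5]12)CCCC.c1cccc2c1C([N:6]([O:4])C2=O)=O>>O1C([C@@H]2C=CCC[C:5]2[C@@H]1CCCC)=O.O=C1[N:6](C(=O)c2ccccc12)[OH:4]`. The substrate holds a five-membered lactone ring fused to a six-membered carbocycle with one carbon-carbon double bond. C5 is one of the two fusion carbons and bears H5. Its neighbours are the carbon bearing the butyl group and the lactone oxygen, the other fusion carbon, which bears the lactone carbonyl, and a ring methylene. The phthalimide oxyl carries O4 on N6. On the right of the arrow, the former H5 sits on O4 and C5 has lost it. C5-H5 breaks and H5-O4 forms.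

As drawn, the step is a hydrogen atom transfer to the phthalimide N-oxyl radical.

The forecaster had the drawings, the bonds that change, the method and the questions, and no number. The forecaster judged C5 to be a plain tertiary centre, neither allylic nor alpha to the lactone oxygen or the carbonyl group. It reasoned that the radical at C5 would gain only the ordinary stabilisation of alkyl substitution. The forecaster expected C5-H5 to be clearly stronger than H5-O4 in the product. The forecaster argued that the two neighbouring carbons would withdraw electron density and make H5 less hydridic. It expected this to weaken the polar character of the transition state. The ring-fusion site should also hinder the approach of the oxyl. The forecaster expected the barrier to exceed that of an allylic or alpha-oxy hydrogen, while a remaining polar effect should keep it in check. The forecaster reasoned that the step should cost energy, and that H5 should therefore sit nearer to O4 than a symmetric transfer would place it.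

Now the calculation. For its energies, the scale is gas-phase electronic energy, from the partners' complex. The neural network potential OrbMol v2 provided the coordinates and energies. The potential was built to copy ωB97M-V/def2-TZVPD. A small network taught on like steps at the potential's target DFT level adjusted the electronic energies and left the geometries unchanged.

Computed, this step has a barrier of 23.8 kcal/mol. The blind guess of 17.0 kcal/mol for the barrier lies 6.8 kcal/mol under the calculated value. A single conformer and arrangement of the partners was followed, and a lower one is not ruled out.

Next come the geometries. The oxyl side shows an N6-O4 length of 1.25 Å at the path's start, N6-O4 measuring 1.33 Å at the transition state and N6-O4 measuring 1.36 Å at the path's product end. The bond that breaks has C5-H5 at 1.09 Å at the path's start and C5-H5 measuring 1.33 Å at the saddle. The guess of 1.31 Å for C5-H5 is 0.02 Å shorter than the calculated value. The bond that forms has H5-O4 of length 0.99 Å in the path's last minimum and H5-O4 measuring 1.20 Å in the transition state. The forecast of 1.21 Å for H5-O4 is 0.01 Å longer than the calculated value. Electronic energies hold no zero-point energy, and a hydrogen moves in this step.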